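`O=[C:6]1[CH2:4][C@:7](c2ccccc2)(c2ccccc2F)[O:2]1>>O=[C:6]=[O:2].Fc1ccccc1[C:7](c1ccccc1)=[CH2:4]`

`O=[C:6]1[CH2:4][C@@:7](c2ccccc2)(c2ccc(Br)cc2)[O:2]1>>O=[C:6]=[O:2].Brc1ccc([C:7](c2ccccc2)=[CH2:4])cc1`

Taken from left to right as drawn, the one reaction is a loss of carbon dioxide from a beta-lactone ([2+2] cycloreversion to an alkene) and so is the other.

Both members have a four-membered lactone ring on the left-hand side and carbon dioxide on the right-hand side. In that ring, the carbonyl carbon C6 is bonded to O2 and to the methylene carbon C4, and C7, bonded to C4 and O2, bears a phenyl group and one further aryl group. The second molecule on the right-hand side is an alkene, with C4 as its methylene end and C7 as the carbon that bears the two aryl groups. Two bonds of the ring are gone on that side: C4-C6 breaks and C7-O2 breaks. C4-C7 rises to a double bond, the one of the alkene, and O2-C6 rises to a double bond, the second of the two in carbon dioxide. The one group that is changed is the aryl group on C7, an atom whose bonds change: it is 2-fluorophenyl in the 2-fluorophenyl member and 4-bromophenyl in the 4-bromophenyl member. On the right-hand side this group is bonded to C7 of the alkene, and carbon dioxide holds no part of it. The fluorine of the 2-fluorophenyl member stands on the benzene ring carbon adjacent to the one bonded to C7. The bromine of the 4-bromophenyl member stands on the benzene ring carbon opposite the one bonded to C7.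

The four numbers rest on the structures optimised at B3LYP-D3(BJ)/def2-SVP, on which the harmonic frequencies are computed at the same level; reaction energies are ranked with their signs, the more negative being the lower, and not ranked at 1.0 kcal/mol or less apart; the level B3LYP-D3(BJ)/def2-SVP and the gas phase are common to the four reaction energies; right-hand side less left-hand side, taken between the separate, relaxed molecules of the two sides: that is either member's reaction energy; each free energy is that of ideal gases at 1 atm and 298.15 K; where one molecule becomes two, vibration is traded for the free motion of a further molecule, and the entropy so gained puts the reaction energy in free energy below the electronic one. In electronic energy, -9.8 kcal/mol is computed as the reaction energy of the 2-fluorophenyl member, -12.1 kcal/mol as that of the 4-bromophenyl member; the difference comes to 2.3 kcal/mol, and the lower value belongs to the 4-bromophenyl member. In free energy the reaction energy of the 2-fluorophenyl member is -23.2 kcal/mol and that of the 4-bromophenyl member -24.8 kcal/mol: the 4-bromophenyl member is lower in reaction energy by 1.6 kcal/mol. The difference, the 4-bromophenyl member's reaction energy less the 2-fluorophenyl member's, is itself a reaction energy: that of a formal exchange, the 4-bromophenyl member's reaction run forwards and the 2-fluorophenyl member's run backwards. Between electronic energy and free energy the shifts in reaction energy are -13.4 kcal/mol for the 2-fluorophenyl member, -12.7 kcal/mol for the 4-bromophenyl member: the difference goes from -2.3 kcal/mol to -1.6 kcal/mol, a change of 0.7 kcal/mol. In this class, where 196 pairs of 106 reactions are counted, one reaction energy shifts by 13.7 kcal/mol and a pair's difference by 0.4 kcal/mol (median sizes); in eight pairs out of ten the difference changes by 0.7 kcal/mol at most; 140 pairs can be ranked in electronic energy, and in free energy the ranking is unchanged in 133, reversed in none and lost, as too close, in 7; this pair was itself counted. For a pair of the class that was not counted, the difference in free energy can be put equal to the one in electronic energy, a rule that is off by 0.7 kcal/mol or less eight times out of ten; in 133 of the 140 ranked pairs the lower member stays the same; single reaction energies are shifted at least twice as much, 13.7 kcal/mol against 0.4 kcal/mol in the median; agreement between the two settings is counted; the accuracy of the harmonic treatment is a separate matter. In this pair the difference changes by 0.7 kcal/mol, within the rule's 0.7 kcal/mol; in electronic energy as in free energy, the lower reaction energy belongs to the 4-bromophenyl member.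

How often such an estimate holds was counted on some computed cases of the class; for further cases it may hold less often.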